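`O=[C:2]=[CH:4]Br.CC(C)(C)[CH:3]=[O:8]>>CC(C)(C)[C@@H:3]1[C@H:4](Br)[C:2](=O)[O:8]1`

`O=[C:2]=[CH:4]F.CC(C)(C)[CH:3]=[O:8]>>CC(C)(C)[C@@H:3]1[C@H:4](F)[C:2](=O)[O:8]1`

Each of the two reactions drawn here, read from left to right, is a [2+2] cycloaddition of a ketene with a carbonyl compound to a beta-lactone.

Single change between the two drawings: the halogen on C4, bromine in the bromo member, fluorine in the fluoro member. Everything else is the same. In each ketene, C2 is doubly bonded to C4 and to its own oxygen, and C4 carries one hydrogen plus the halogen. The partner is the same molecule in both members, an aldehyde: C3 is the carbonyl carbon, O8 its oxygen, and C3 carries a tert-butyl group and one hydrogen.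

The bond changes are the same in both members. Two bonds form, C4-C3 and C2-O8. C4-C2 drops to a single bond, and C3-O8 drops to a single bond. The halogen sits directly on a reacting atom: C4, one end of the new C4-C3 bond. The tert-butyl group sits on C3, the other end of that bond.

The products are the bromo and fluoro beta-lactones. Their ring has four atoms. Going round it: C3, C4, C2, O8. C2 keeps its carbonyl oxygen outside the ring, C4 keeps its halogen, and C3 keeps its tert-butyl group. C3 and C4 are both drawn as stereocentres with a specified configuration.

The numbers compared are electronic energies at B3LYP-D3(BJ)/def2-SVP; no structure is optimised anew in the solvent model: the geometries are the gas-phase ones; at 1.0 kcal/mol or less a gap counts as too close to call; the zero of both barriers is the separated molecules.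

The barriers in the gas phase are 20.6 kcal/mol for the bromo member and 10.1 kcal/mol for the fluoro member: the two lie 10.5 kcal/mol apart, and the fluoro member has the lower barrier.

In a conductor-like polarizable continuum model of acetonitrile, the bromo member has a barrier of 20.1 kcal/mol and the fluoro member one of 11.1 kcal/mol: the two lie 9.0 kcal/mol apart, and the fluoro member has the lower barrier.

Between the gas phase and the conductor-like model of acetonitrile the two barriers move by -0.5 kcal/mol (the bromo member) and +1.0 kcal/mol (the fluoro member); the fluoro member's barrier less the bromo member's makes a gap of -10.5 kcal/mol before the change and of -9.0 kcal/mol after, a move of 1.5 kcal/mol.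

For the 455 pairs counted in this class, which 355 reactions make up, a gap moves by 0.7 kcal/mol in the median where a barrier moves by 0.9 kcal/mol (sizes alone), and by 1.5 kcal/mol or less in eight pairs of ten; the order that is called in the gas phase, in 332 pairs, stands in the conductor-like model of acetonitrile in 306, is turned round in 5 and is too close to call in 21; this pair is among those counted.

Turning to a further pair of the class, the gap in the conductor-like model of acetonitrile is estimated as the gap in the gas phase, plus or minus 1.5 kcal/mol in eight cases of ten; a barrier by itself moves by 0.9 kcal/mol in the median, more than a gap (0.7 kcal/mol) but less than twice as far; what is counted is how the change of medium carries through a pair, not the error of the continuum model.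

Worked on this pair: a move of 1.5 kcal/mol, within the 1.5 kcal/mol that eight of ten keep; the fluoro member has the lower barrier in the gas phase and in the conductor-like model of acetonitrile alike: the order holds.

How often such an estimate holds was counted on some computed cases of the class; for further cases it may hold less often.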